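`CC(=O)/[CH:8]=[N+:2](/C)[O-:4].CN(C)[CH:7]=[CH2:5]`

Bonds to make: C8-C7 and O4-C5, in `CC(=O)/[CH:8]=[N+:2](/C)[O-:4].CN(C)[CH:7]=[CH2:5]>>CC(=O)[C@H:8]1[N:2](C)[O:4][CH2:5][C@@H:7]1N(C)C`. Also, C8-N2 drops to a single bond and C7-C5 drops to a single bond. On the left, N2 carries a formal plus charge and O4 a formal minus charge; on the right, both are neutral. C8 brings the acetyl group, C7 brings the dimethylamino group, and C5 is the methylene end of the alkene. Reading round the product: C8, N2, O4, C5, C7 and back to C8, a five-membered ring, with the methyl group still on N2.

As drawn, from left to right, this step is a 1,3-dipolar cycloaddition of a nitrone to an alkene.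

Note for later: the saddle point here is endo, with the acetyl carbonyl group s-trans to the reacting C8-N2 double bond and the five reacting atoms in a ring. That saddle point and the minima on both sides were optimised at B3LYP-D3(BJ)/def2-SVP, and every other level here is a single point on those geometries. Here the level is B3LYP-D3(BJ)/def2-SVP in the gas phase, energies are told in electronic energy and a barrier is measured from the separated molecules, save where something else is named.

What does leaving the geometry's own level do to the barrier? Which way does it go at each of the three other levels, and by how much? And where does the reaction energy land at each of them?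

Taking the three levels in turn, going from B3LYP-D3(BJ)/def2-SVP to M06-2X/6-311+G(d,p)//B3LYP-D3(BJ)/def2-SVP, in electronic energy in the gas phase, raises the barrier, counted from the separated molecules, by 2.4 kcal/mol. Second, going from B3LYP-D3(BJ)/def2-SVP to PBE0-D3(BJ)/def2-TZVP//B3LYP-D3(BJ)/def2-SVP, in electronic energy in the gas phase, raises the barrier, counted from the separated molecules, by 2.7 kcal/mol. Third, going from B3LYP-D3(BJ)/def2-SVP to ωB97M-V/def2-TZVP//B3LYP-D3(BJ)/def2-SVP, in electronic energy in the gas phase, raises the barrier, counted from the separated molecules, by 3.8 kcal/mol.

For the barriers themselves, one set of structures, the saddle point and the minima on both sides as optimised at B3LYP-D3(BJ)/def2-SVP, gives a barrier in electronic energy above the separated molecules in the gas phase of 15.8 kcal/mol at B3LYP-D3(BJ)/def2-SVP, 18.2 kcal/mol at M06-2X/6-311+G(d,p), 18.5 kcal/mol at PBE0-D3(BJ)/def2-TZVP and 19.6 kcal/mol at ωB97M-V/def2-TZVP.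

The same four levels also cover the two ends of the step, the relaxed molecules on the left against the product on the right. Starting from the geometry's own level, the step comes with a -19.1 kcal/mol reaction energy between the separate, relaxed molecules of the two sides, in electronic energy at B3LYP-D3(BJ)/def2-SVP in the gas phase. Next comes a -27.2 kcal/mol reaction energy between the separate, relaxed molecules of the two sides, in electronic energy at M06-2X/6-311+G(d,p)//B3LYP-D3(BJ)/def2-SVP in the gas phase. Then there is a -22.0 kcal/mol reaction energy between the separate, relaxed molecules of the two sides, in electronic energy at PBE0-D3(BJ)/def2-TZVP//B3LYP-D3(BJ)/def2-SVP in the gas phase. Finally, the step carries a -26.7 kcal/mol reaction energy between the separate, relaxed molecules of the two sides, in electronic energy at ωB97M-V/def2-TZVP//B3LYP-D3(BJ)/def2-SVP in the gas phase.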